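`C[C:6]([CH3:3])=[CH:8]/[CH:7]=[N:5]/c1ccccc1F>>C[C:6](=[CH2:3])/[CH:8]=[CH:7]\[NH:5]c1ccccc1F`

`C[C:6]([CH3:3])=[CH:8]/[CH:7]=[N:5]/C1CC1>>C[C:6](=[CH2:3])/[CH:8]=[CH:7]\[NH:5]C1CC1`

One class holds both reactions shown: taken from left to right as drawn, either one is a [1,5] sigmatropic shift of hydrogen from a methyl group, cis to the imine carbon and facing the lone pair of nitrogen, to the nitrogen of a 1-azadiene, giving a dienamine.

The single change between the two structures is the group on N5: a 2-fluorophenyl ring in the 2-fluorophenyl member, a cyclopropyl ring in the cyclopropyl member. The left-hand side of each reaction is an imine with N5 joined to C7, C7 to C8 and C8 to C6; C6 bears two methyl groups, and C3, the carbon of one of them, holds H3. The right-hand side of each reaction is a dienamine: N5 bears the former H3, and C3 is a methylene end on C6. For both members the bond changes are alike. H3-N5 forms and H3-C3 breaks. C3-C6 rises to a double bond, and C8-C7 rises to a double bond. C6-C8 drops to a single bond, and C7-N5 drops to a single bond. On either side of either reaction the changed group stands directly on N5, an atom whose bonds change, and it is bonded there through one ring carbon. In the 2-fluorophenyl member the fluorine stands on the ring carbon next to that one.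

Lower means more negative or less positive, and a lower member is named only where the two differ by more than 1.0 kcal/mol; the four numbers rest on the structures optimised in the gas phase; the level B3LYP-D3(BJ)/def2-SVP and electronic energy are common to the four reaction energies; right-hand side less left-hand side, taken between the reactant and the product, each at its lowest located minimum: that is either member's reaction energy. In the gas phase, 1.3 kcal/mol is computed as the reaction energy of the 2-fluorophenyl member, 6.0 kcal/mol as that of the cyclopropyl member; the two differ by 4.7 kcal/mol, with the 2-fluorophenyl member the lower. In a conductor-like polarizable continuum model of acetonitrile the 2-fluorophenyl member shows a reaction energy of 1.6 kcal/mol, the cyclopropyl member one of 6.7 kcal/mol; the 2-fluorophenyl member's reaction energy is the lower of the two, by 5.1 kcal/mol. Subtracting the 2-fluorophenyl member's reaction energy from the cyclopropyl member's gives the energy of a formal exchange: the cyclopropyl member's reaction forwards, the 2-fluorophenyl member's backwards. On going from the gas phase to the conductor-like model of acetonitrile the reaction energy of the 2-fluorophenyl member shifts by +0.3 kcal/mol, the one of the cyclopropyl member by +0.7 kcal/mol; the difference reads +4.7 kcal/mol in the gas phase and +5.1 kcal/mol in the conductor-like model of acetonitrile and so changes by 0.4 kcal/mol. In this class, where 146 pairs of 120 reactions are counted, the median shift of a reaction energy is 0.7 kcal/mol in size, the median change of a difference 0.9 kcal/mol; eight in ten differences change by 1.9 kcal/mol or less; a lower member is named in the gas phase in 95 pairs; in the conductor-like model of acetonitrile that member stays lower in 87, gives way in none, and the call is too close in 8; this pair was itself counted for the class. Given a further pair from this class, the difference in the conductor-like model of acetonitrile can be put equal to the one in the gas phase, a rule that is off by 1.9 kcal/mol or less eight times out of ten; of the 95 ranked pairs the ranking survives in 87; in this class one reaction energy alone shifts no more than a difference changes: 0.7 kcal/mol against 0.9 kcal/mol in the median; whether the continuum model is right in itself, these counts do not say. For this pair the rule is off by 0.4 kcal/mol, a miss within the 1.9 kcal/mol that covers eight pairs in ten; the 2-fluorophenyl member stays the lower member, in the gas phase and in the conductor-like model of acetonitrile.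

How often such an estimate holds was counted on some computed cases of the class; for further cases it may hold less often.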